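Look at the bonds that have to change in `[H]/N=[C:6]1/NC(C)(N)[C:4](O)([CH3:2])[O:1]1>>[H]/N=[C:6](/NC(C)(N)[C:4](O)=[O:1])[CH3:2]`: C2-C6 forms, C2-C4 and C6-O1 break, and C4-O1 rises to a double bond. Read the left side with me. You have a five-membered ring of C6, O1, C4, a second carbon and a nitrogen. C4 carries a hydroxyl group and the methyl carbon C2, and C6 carries an imine outside the ring. The second carbon of the ring holds a methyl group and an amino group.

Now the right side. The ring is gone, C2 stands on C6 as a methyl group, and C4 is the carbon of a carboxylic acid, with O1 as its carbonyl oxygen. The hydroxyl group stays on C4 and the imine stays on C6. So a methyl group changes carbons and the ring opens. Keep your eye on C6, the atom that gives up O1 and takes up C2. At the transition state the reacting atoms form a ring of four atoms: C2, C4, O1 and C6.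

A word on the numbers before we walk the path: what follows is electronic energy at B3LYP-D3(BJ)/def2-SVP in the gas phase wherever nothing else is named, with each barrier counted from the minimum at the reactant end of the path. Bond orders are Wiberg bond orders in the IAO basis.

Begin with the ring bond that has to break, C6-O1. At 24% of the stretch of the path in which the bonds change the electronic energy at B3LYP-D3(BJ)/def2-SVP in the gas phase is 54.6 kcal/mol above the minimum at the reactant end of the path, with C2-C6 at 2.63 Å (bond order 0.01), C2-C4 at 1.56 Å (0.95), C6-O1 at 1.98 Å (0.51). So do the bonds change together or one after the other? Along the path C2-C6 lags behind C6-O1, and along the path C2-C4 lags behind C6-O1. The path itself is simple to state: the path runs in one stage.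

Then the peak of the climb. Where does the transition state lie? The transition state lies at 65% of the stretch of the path in which the bonds change. Take the same moment by the bonds. Judged by how far the bond changes have come at the transition state, 53% on average (under 40% early, over 60% late), the transition state is central; the per cent of the stretch says where it lies on the way, which is another measure. How high does it stand? The calculation finds a barrier in electronic energy above the minimum at the reactant end of the path at B3LYP-D3(BJ)/def2-SVP in the gas phase that comes to 88.3 kcal/mol. Right beside it stands a barrier in electronic energy above the minimum at the reactant end of the path at ωB97M-V/def2-TZVP//B3LYP-D3(BJ)/def2-SVP in the gas phase that comes to 92.9 kcal/mol.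

Now look at C2 and the carbon it has to reach, C6. At 99% of the stretch of the path in which the bonds change the electronic energy at B3LYP-D3(BJ)/def2-SVP in the gas phase is 37.4 kcal/mol above the minimum at the reactant end of the path, with C2-C6 at 1.77 Å (bond order 0.89), C2-C4 at 2.42 Å (0.03), C6-O1 at 2.51 Å (0.02). The point at 99% of that stretch is not the path's end: its energy stands 37.6 kcal/mol above the minimum at the product end of the path. Next comes a reaction energy in electronic energy between the minima at the two ends of the path at B3LYP-D3(BJ)/def2-SVP in the gas phase that comes to -0.2 kcal/mol.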